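`C/[CH:9]=[CH:7]/[CH:3]=[CH:4]/C#N.N#C[C:5]#[C:6]C#N`

The ring of six atoms in which the bonds change at the saddle point is made up of C9, C7, C3, C4, C6 and C5, in this reaction: `C/[CH:9]=[CH:7]/[CH:3]=[CH:4]/C#N.N#C[C:5]#[C:6]C#N>>C[C@@H:9]1[CH:7]=[CH:3][C@H:4](C#N)[C:6](C#N)=[C:5]1C#N`. The step drawn here, read from left to right, is a Diels-Alder reaction with an alkyne as the dienophile.

What are the two molecules? The diene `C/[CH:9]=[CH:7]/[CH:3]=[CH:4]/C#N` is an open chain with two carbon-carbon double bonds, C9-C7 and C3-C4, joined through the single bond C7-C3. The alkyne `N#C[C:5]#[C:6]C#N` has one carbon-carbon triple bond, C5-C6, with a cyano group on each of its two carbons.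

What sits at the reacting atoms? At one terminus of the diene, C9 carries a methyl group and a hydrogen. At the other, C4 carries a cyano group and a hydrogen. The inner atoms C7 and C3 carry one hydrogen each. C5 and C6 carry one cyano group each and no hydrogen.

Which atoms become bonded? C9 is joined to C5, and C4 is joined to C6. C9-C5 forms, C4-C6 forms, and these are the two new bonds. No bond breaks.

What becomes of the bonds already there? C9-C7 drops to a single bond. C3-C4 drops to a single bond. C7-C3 rises to a double bond. C5-C6 drops to a double bond.

What is new in the product? The molecule `C[C@@H:9]1[CH:7]=[CH:3][C@H:4](C#N)[C:6](C#N)=[C:5]1C#N` holds a six-membered carbon ring with two double bonds, C7-C3 and C5-C6. C9 and C4 are now saturated ring carbons and stereocentres as drawn, C9 with its methyl group and C4 with its cyano group. Three cyano groups stand on the ring, on C4, C5 and C6.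

In this class two molecules meet at the saddle point; level, geometries and harmonic frequencies: B3LYP-D3(BJ)/def2-SVP, gas phase; both barriers count from the separated molecules. Vibrations keep half a quantum each even at absolute zero: the zero-point energy; its change on the way to the saddle point goes into the barrier. 15.1 kcal/mol in electronic energy, 16.0 kcal/mol with zero-point energy: a correction of +0.9 kcal/mol. 78 reactions of the class are counted: their median correction is +1.0 kcal/mol, and four of five run from +0.6 kcal/mol to +1.2 kcal/mol. Among these reactions a correction of +1.0 kcal/mol brought the electronic barrier to the one with zero-point energy, within a margin of 0.4 kcal/mol, in at least four cases in five. Here: 15.1 kcal/mol plus 1.0 kcal/mol makes 16.1 kcal/mol, against 16.0 kcal/mol computed: 0.1 kcal/mol apart, inside the margin.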